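The bonds to be made and broken in this step are read from the reaction as drawn: `Clc1ccccc1-[c:10]1[n:1][n:7][cH:4][n:3][n:5]1.C[C:2]#[CH:6]>>C[C:2]1=[CH:6][C@:10]2(c3ccccc3Cl)[N:1]=[N:7][C@H:4]1[N:3]=[N:5]2`.

As drawn, from left to right, this step is a Diels-Alder reaction of an azine with an alkyne.

Two bonds form: C10-C6 and C4-C2. One reactant is an azine, a six-membered ring of four nitrogens and two carbons, with the nitrogens in two adjacent pairs and the two carbons opposite each other across the ring. Its carbon C10 carries an ortho-chlorophenyl group, and its carbon C4 carries a hydrogen. The other reactant is propyne, a terminal alkyne: C2 bears the methyl group and C6 bears a hydrogen. The product side holds one molecule, a bicycle that contains every atom of both reactants, and the drawing has no bond that breaks. C10, the aryl-bearing carbon, is joined through C10-C6 to the hydrogen-bearing end of the alkyne; C4, the hydrogen-bearing carbon of the azine, is joined through C4-C2 to the methyl-bearing end. C10 and C4 are the bridgeheads of the bicycle, and the drawing assigns a configuration at each. N1-N7 and N5-N3 each rise to a double bond. C10-N1, C10-N5, N7-C4 and N3-C4 each drop to a single bond. C6-C2, a triple bond in the alkyne, drops to a double bond.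

Geometries, harmonic frequencies and energies are all computed at B3LYP-D3(BJ)/def2-SVP in the gas phase; both reaction energies are taken between the separate, relaxed molecules of the two sides, the reactant side's energy being taken off the product side's; throughout this class two molecules become one. This step has an electronic reaction energy of -40.1 kcal/mol; with zero-point energy it stands at -36.7 kcal/mol: a correction of +3.4 kcal/mol. Zero-point energy is what vibrations hold even at absolute zero, and the correction is its change from the reactant side to the product side; two molecules end as one, so free motion has turned into further vibrations, and the product side holds more zero-point energy. Leaving the class aside and counting all 30,156 computed steps in which two molecules become one, none larger than 28 non-hydrogen atoms, the corrections centre on a median of +4.5 kcal/mol, with four in five between +3.4 kcal/mol and +5.6 kcal/mol; a step of an unknown class can go by the rule by the count of molecules: add 4.5 kcal/mol to its electronic reaction energy, with a margin of 1.1 kcal/mol. That margin comes from the classes counted, most of them cycloadditions, and holds less often outside them. Narrowed to this class (182 counted steps) the median correction is +3.5 kcal/mol and four in five fall between +3.0 kcal/mol and +3.9 kcal/mol; the step told here stands inside that range. The class's own rule puts the reaction energy with zero-point energy of a further step of the class at its electronic reaction energy plus 3.5 kcal/mol, margin 0.5 kcal/mol (how far that range reaches from its median: at least four in five of the counted steps stay within that margin); what the margin covers is the correction's spread, not the error of a reaction energy. On this step, by the count of molecules alone, -40.1 kcal/mol plus 4.5 kcal/mol gives -35.6 kcal/mol, which lies 1.1 kcal/mol from the computed -36.7 kcal/mol: inside the count's margin of 1.1 kcal/mol. The class's rule yields -40.1 kcal/mol plus 3.5 kcal/mol, that is -36.6 kcal/mol, and leaves 0.1 kcal/mol to the computed -36.7 kcal/mol: inside the class's margin of 0.5 kcal/mol; of the two the class's rule lands nearer.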